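What does the step `Fc1ccccc1/[CH:8]=[CH:7]\[O:9][CH2:1][C:5]#[CH:2]>>Fc1ccccc1[C@H:8]([CH:2]=[C:5]=[CH2:1])[CH:7]=[O:9]` make of its reacting atoms, and what separates its two sides? An ortho-fluorophenyl group sits on C8, one vinyl carbon of the reactant, and stands cis to O9 across the double bond between C8 and C7. C7 carries the oxygen O9, and O9 is tied through the methylene carbon C1 to C5, whose triple bond ends in C2, a terminal alkyne carbon bearing one hydrogen. The reactant is an ether with a vinyl arm and a propargyl arm. The step drawn here, read from left to right, is a propargyl Claisen-type [3,3]-sigmatropic rearrangement to an allene. On the product side a new bond C8-C2 forms, joining the two ends of the chain C8, C7, O9, C1, C5, C2, and O9-C1 breaks. C7-O9 rises to a double bond and C8-C7 drops to a single bond, which makes C7 the carbonyl carbon of an aldehyde with O9 as its oxygen. C1-C5 rises to a double bond, and C5-C2, triple in the reactant, is a double bond in the product; C2, C5 and C1 make up an allene, with C1 as its methylene end. C8 bears the ortho-fluorophenyl group, the aldehyde carbon C7, the allene carbon C2 and one hydrogen; it is a stereocentre, drawn as one configuration. A reaction energy here is the product side's energy less the reactant side's, taken between the reactant and the product, each at its lowest located minimum; the class is one in which one molecule becomes another; a single level serves throughout, B3LYP-D3(BJ)/def2-SVP in the gas phase, for geometries and harmonic frequencies too. In electronic energy the reaction energy is -19.3 kcal/mol, with zero-point energy -20.4 kcal/mol: this step's correction comes to -1.1 kcal/mol. The correction is a change in zero-point energy, the energy that every vibration keeps even at absolute zero: as many molecules leave as entered, and what changes is how stiff the vibrations are. Leaving the class aside and counting all 14,077 computed steps in which one molecule becomes another, none larger than 26 non-hydrogen atoms, the corrections centre on a median of 0.0 kcal/mol, with four in five between -0.9 kcal/mol and +1.8 kcal/mol; where no class is known, nothing is added to the electronic reaction energy; keep a margin of 1.8 kcal/mol. Within the class, over 197 counted steps, the correction has its median at -0.9 kcal/mol; -1.2 kcal/mol to -0.3 kcal/mol holds four of five; the step told here stands inside that range. The finer rule puts the reaction energy with zero-point energy of a further step of the class at its electronic reaction energy less 0.9 kcal/mol, margin 0.6 kcal/mol, as far as that range reaches from the median; a margin here is on the correction alone, not on the reaction energy's own accuracy. On this step the coarser rule adds nothing: -19.3 kcal/mol against -20.4 kcal/mol computed, 1.1 kcal/mol apart, inside the coarser rule's margin of 1.8 kcal/mol. By the class's median, -19.3 kcal/mol less 0.9 kcal/mol, the estimate for this step is -20.2 kcal/mol: a gap of 0.2 kcal/mol to the computed -20.4 kcal/mol, inside the class's margin of 0.6 kcal/mol; here the class's rule comes nearer.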